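Which bonds change when this ketene meets this aldehyde, and how high is the barrier for that step?

Start with what sits on the reacting atoms in `O=[C:3]=[CH:5]F.c1ccc(CC[CH:1]=[O:4])cc1>>O=[C:3]1[C@H:5](F)[C@@H:1](CCc2ccccc2)[O:4]1`. C5 carries a fluorine and a hydrogen and has a double bond to C3. C3 carries no hydrogen at all: it has its double bond to C5 on one side and a double bond to an oxygen on the other. So the ketene unit runs from C5 through C3 to that outer oxygen.

Now the other partner. C1 is the aldehyde carbon. It carries a hydrogen, a double bond to O4, and a chain of two methylene groups that ends in a phenyl ring. O4 has no other neighbour, and no atom of the phenyl ring is labelled.

Next, go to the product and ask what has become of each of these atoms. As drawn, the product holds a four-membered ring of three carbons and one oxygen. Read around it and you meet C3, C5, C1, O4 and then C3 again. The pairing can be read straight from that: C5 is bonded to C1, and C3 is bonded to O4. C5 keeps its fluorine and its hydrogen and now has four neighbours. C1 keeps its hydrogen and its chain and also has four neighbours, the last two being O4 and C5. C3 keeps its outer oxygen and has O4 as a third neighbour. O4 ends up between C1 and C3. Of the three double bonds among these atoms, the one from C3 to its outer oxygen stays, and the other two become single bonds. C5 and C1 are both drawn as stereocentres in the product, C5 bearing the fluorine and C1 the phenylethyl chain.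

All of this happens in one step, with one saddle point between the complex of the two partners and the product. With the bonds named, the height of that barrier is the next question.

Energies are electronic, at B3LYP-D3(BJ)/def2-SVP; the barrier is counted from the complex of the two partners; each number in a solvent rests on single points at the gas-phase geometries and is set against the gas phase; 0.5 kcal/mol or less counts as about the same. For this step the calculation finds a barrier of 13.8 kcal/mol in the gas phase. For acetonitrile, the conductor-like model lowers the barrier by 2.3 kcal/mol; SMD lowers it by 2.8 kcal/mol. For toluene, the conductor-like model lowers the barrier by 1.1 kcal/mol; SMD lowers it by 1.3 kcal/mol. Of the two solvents in the conductor-like model, acetonitrile gives the lower barrier, by 1.2 kcal/mol. By charge is meant the IAO charge. The labelled atoms are C5 and C3 of the ketene and C1 and O4 of the aldehyde: C5-C1 forms, C3-O4 forms, C5-C3 drops to a single bond and C1-O4 drops to a single bond. At the transition state the labelled atoms bear about as much charge, signs aside, as at the reactant end of the path. Take 100 steps computed alike whose labelled atoms bear about as much charge, signs aside, at the transition state: acetonitrile in the conductor-like model lowers the barrier in 47 of them, leaves it about the same in 35 and raises it in 18; this step is among the 47 with the lower barrier; in SMD acetonitrile lowers this step's barrier.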